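The bonds to be made and broken stand in the drawn step, `C#[C:7][C:4](=O)[C:8](O)=[CH2:6]>>C#[C:7][C@:8]1(O)[C:4](=O)[CH2:6]1`: C4-C6 forms, C8-C7 forms and C4-C7 breaks. Steps of two public data sets, computed anew, with the same pattern of forming, breaking and order-changing bonds between the same elements make up its class.

What is the reactant? It is an open chain of five carbon atoms, with no ring anywhere. One end of the chain is a terminal alkyne, and its inner carbon, C7, is bonded to the ketone carbon C4. C4 carries the carbonyl oxygen and has C8 as its other carbon neighbour. C8 bears a hydroxyl group and is double-bonded to the methylene carbon C6, so this end of the chain is an enol. The ketone carbon therefore stands between an ethynyl group and an enol carbon.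

What has to change at C4? C4-C7 breaks, and the ethynyl group is lost from C4. Where does that group go? C8-C7 forms, so the ethynyl group moves to the adjacent carbon, while C4 and C8 stay bonded to each other. C4 takes a new partner as well: C4-C6 forms. Meanwhile, C8-C6 drops to a single bond. Do any hydrogens move? None do: both methylene hydrogens stay on C6, the hydroxyl group stays on C8, and the alkyne keeps its terminal hydrogen.

Which atoms are involved in the change? They are C4, C6, C7 and C8, and at the saddle point these reacting atoms form a ring of four atoms.

The product is a cyclopropanone, with a new three-membered ring of C4, C6 and C8. C8 now bears both the hydroxyl and the ethynyl group, and it is drawn as a stereocentre of one defined configuration.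

Both barriers are electronic energies in the gas phase, counted from the minimum at the reactant end of the path, on geometries from B3LYP-D3(BJ)/def2-SVP.

Between B3LYP/def2-SVP and B3LYP-D3(BJ)/def2-SVP this step's barrier moves by +0.7 kcal/mol: from 91.1 kcal/mol to 91.8 kcal/mol.

The class's own record, 256 steps computed alike: a median move of -0.5 kcal/mol, eight of ten from -1.8 kcal/mol to +0.2 kcal/mol: this step lies over the upper end of that span.

A small median move, -0.5 kcal/mol: what counts on a next step of this class computed alike is the allowance, 1.3 kcal/mol around the barrier at B3LYP/def2-SVP with the median added: it held in eight of ten or more of these steps.

For this step the sum is 90.6 kcal/mol and the barrier at B3LYP-D3(BJ)/def2-SVP 91.8 kcal/mol: 1.2 kcal/mol apart, within the allowance; that allowance is the span's longer side: a step can lie beyond the nearer end of the span and within the allowance; without the median added the miss is 0.7 kcal/mol; this step is itself among the 256 steps counted.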